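Two small molecules meet here, and most of what can be said before any calculation lies in where their groups stand. One is the ring `C[C:7]1=[CH:6][CH:5]=[CH:2]C1`: five ring atoms, with a double bond between C7 and C6, a second between C5 and C2, and a ring methylene linking C2 back to C7. A methyl group stands on C7, while C2 carries only hydrogen. The two ends of this diene unit thus differ, and C5 and C6 are its inner carbons. The other molecule is the aldehyde `CCC[CH:4]=[O:1]`, in which C4 bears a propyl chain and one hydrogen and is double-bonded to O1.

Two bonds form, and they can be paired in two ways. In the meta paths C2-C4 and C7-O1 form, as in `C[C:7]1=[CH:6][CH:5]=[CH:2]C1.CCC[CH:4]=[O:1]>>CCC[C@@H:4]1[C@H:2]2C[C@:7](C)([CH:6]=[CH:5]2)[O:1]1`. In the ortho paths C7-C4 and C2-O1 form, as in `C[C:7]1=[CH:6][CH:5]=[CH:2]C1.CCC[CH:4]=[O:1]>>CCC[C@H:4]1[C@:7]2(C)C[C@@H:2]([CH:5]=[CH:6]2)[O:1]1`. Either way C5-C6 rises to a double bond, C2-C5 and C6-C7 each drop to a single bond, and C4-O1 drops to a single bond. Each pairing comes in an endo and an exo form, with the propyl chain as the reference group. That makes four paths from one pair of molecules: endo meta, endo ortho, exo meta and exo ortho.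

The forecaster reasoned that the diene unit would be the electron-rich partner and the aldehyde the electron-poor one. It argued that C4 would seek the diene end with the largest electron density, and that this end would be C2. It reasoned that the methyl group should also stabilise a partial positive charge on C7. The forecaster judged that joining C4 and its propyl chain to C7 beside the methyl group would be unfavourable. The forecaster expected that both ortho paths would lie above both meta paths. On endo and exo, the forecaster reasoned that the choice would rest on available space alone. It expected that exo would come a little below endo in each pair. It reasoned that the endo ortho path would bring the propyl chain close to the methyl group and would have the tallest barrier of the four.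

Unless the sentence names something else, read every energy as electronic energy at ωB97M-V/def2-TZVP on geometries from B3LYP-D3(BJ)/def2-SVP in the gas phase and every barrier as measured from the separated molecules. The blind forecast that the barriers would rise in the order the exo meta path, the endo meta path, the exo ortho path and the endo ortho path does not hold: in rising order of the barrier in electronic energy above the separated molecules at ωB97M-V/def2-TZVP//B3LYP-D3(BJ)/def2-SVP in the gas phase: the endo meta path, 18.2 kcal/mol; the exo meta path, 19.4 kcal/mol; the endo ortho path, 21.2 kcal/mol; the exo ortho path, 23.5 kcal/mol.

Each of the four paths reaches a transition state in which the reacting atoms form a ring of six atoms. By bond order is meant the Wiberg bond order in the IAO basis, at B3LYP-D3(BJ)/def2-SVP. The endo meta saddle point shows 1.95 Å for C2-C4 and 2.11 Å for C7-O1 at the transition state of the endo meta path. There C2-C4 stands at 54% of its change in bond order, and C7-O1 stands at 33% of its change in bond order. C2-C4 is further along than C7-O1 at the transition state of the endo meta path.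

The endo ortho saddle point has 1.99 Å for C7-C4 and 2.03 Å for C2-O1 at the transition state of the endo ortho path. C7-C4 stands at 52% of its change in bond order, and C2-O1 stands at 40% of its change in bond order.

The optimised exo meta structure has 1.95 Å for C2-C4 and 2.13 Å for C7-O1 at the transition state of the exo meta path. C2-C4 stands at 54% of its change in bond order, and C7-O1 stands at 32% of its change in bond order. At the transition state of the exo meta path, C2-C4 is further along than C7-O1.

The exo ortho saddle point shows 2.03 Å for C7-C4 and 2.01 Å for C2-O1 at the transition state of the exo ortho path. C7-C4 stands at 52% of its change in bond order, and C2-O1 stands at 41% of its change in bond order. The transition state is central in all four paths.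

The endo and exo forms of the meta pairing can now be set side by side. The endo meta path is favoured over the exo meta path, of the paths computed, and the barrier in electronic energy above the separated molecules at ωB97M-V/def2-TZVP//B3LYP-D3(BJ)/def2-SVP in the gas phase of the endo meta path lies 1.2 kcal/mol below that of the exo meta path. Set beside the endo ortho path, the barrier in electronic energy above the separated molecules at ωB97M-V/def2-TZVP//B3LYP-D3(BJ)/def2-SVP in the gas phase of the endo meta path lies 3.0 kcal/mol below that of the endo ortho path. In the comparison with the exo ortho path, the barrier in electronic energy above the separated molecules at ωB97M-V/def2-TZVP//B3LYP-D3(BJ)/def2-SVP in the gas phase of the endo meta path lies 5.3 kcal/mol below that of the exo ortho path.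

The functional of the geometries yields barriers of its own. For the endo meta form the calculation has a barrier on the endo meta path of 15.3 kcal/mol in electronic energy above the separated molecules at B3LYP-D3(BJ)/def2-SVP in the gas phase. Beside it stands a barrier on the exo meta path of 16.5 kcal/mol in electronic energy above the separated molecules at B3LYP-D3(BJ)/def2-SVP in the gas phase.

The two sides of each reaction can be compared as well. In rising order of the reaction energy in electronic energy between the separate, relaxed molecules of the two sides at ωB97M-V/def2-TZVP//B3LYP-D3(BJ)/def2-SVP in the gas phase: the endo meta path, -13.0 kcal/mol, and the exo meta path, -13.0 kcal/mol, about the same; the endo ortho path, -10.8 kcal/mol, and the exo ortho path, -10.4 kcal/mol, about the same.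

Does the reaction energy go along with the barrier here?

Among the four paths, in every pair that differs in both, the lower barrier in electronic energy above the separated molecules at ωB97M-V/def2-TZVP//B3LYP-D3(BJ)/def2-SVP in the gas phase goes with the lower reaction energy between the separate, relaxed molecules of the two sides; in two further pairs the barrier differs though the reaction energy does not.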